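Notes to self: start with what sits where in `CC(C)C[C:7](=[CH2:4])[CH2:3][N+:2](C)(C)[O-:8]>>CC(C)C[C:7]([CH2:4][O:8][N:2](C)C)=[CH2:3]`. N2 carries two methyl groups and O8, with a formal positive charge on N2 and a formal negative charge on O8. C3 is a methylene group joining N2 to C7. C7 bears the isobutyl group and is double-bonded to the terminal methylene C4. On the product side, O8 sits on C4 and still bonds to N2, which keeps both methyl groups. Reading across, C4-O8 forms, C3-N2 breaks, C4-C7 drops to a single bond and C7-C3 rises to a double bond.

The step drawn here, read from left to right, is a [2,3]-Meisenheimer rearrangement of an allylic amine oxide.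

What would one guess from the drawing alone? The forecaster reasoned that O8 should be a nucleophile poised to find a carbon. The forecaster argued that C3-N2 should be easy to break, since cleavage would relieve the charge on N2. One would then expect an intrinsically easy step. The forecaster judged that a zwitterionic reactant should release energy on becoming a neutral product. It reasoned that a carbon-oxygen bond should be stronger than the carbon-nitrogen bond traded for it. It assumed that the gas phase should stabilize the charge-separated reactant poorly.

For everything that comes now, unless something else is named, an energy here is an electronic energy at ωB97M-V/def2-TZVP on geometries from B3LYP-D3(BJ)/def2-SVP in the gas phase and a barrier is counted from the reactant at its lowest located minimum. The calculation finds a 25.4 kcal/mol barrier above the reactant at its lowest located minimum, in electronic energy at ωB97M-V/def2-TZVP//B3LYP-D3(BJ)/def2-SVP in the gas phase. The blind forecast of 21.0 kcal/mol for the barrier in electronic energy above the reactant at its lowest located minimum at ωB97M-V/def2-TZVP//B3LYP-D3(BJ)/def2-SVP in the gas phase lies 4.4 kcal/mol under the calculated value.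

Same saddle point, other kinds of energy. The next rung up the ladder is a 23.4 kcal/mol barrier above the reactant at its lowest located minimum, in electronic energy with zero-point energy at ωB97M-V/def2-TZVP//B3LYP-D3(BJ)/def2-SVP in the gas phase. After it comes a 23.5 kcal/mol barrier above the reactant at its lowest located minimum, in enthalpy at ωB97M-V/def2-TZVP//B3LYP-D3(BJ)/def2-SVP in the gas phase. The rung above that holds a 22.8 kcal/mol barrier above the reactant at its lowest located minimum, in free energy (harmonic, 1 atm) at ωB97M-V/def2-TZVP//B3LYP-D3(BJ)/def2-SVP in the gas phase. Changing the treatment of the vibrations gives a 23.1 kcal/mol barrier above the reactant at its lowest located minimum, in free energy (low modes after Grimme, 1 atm) at ωB97M-V/def2-TZVP//B3LYP-D3(BJ)/def2-SVP in the gas phase.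

For dissolved species, the standard state of a free energy is the fixed reference concentration at which every species is taken to be present. With that change of reference, the calculation has a 22.8 kcal/mol barrier above the reactant at its lowest located minimum, in free energy (harmonic, 1 M) at ωB97M-V/def2-TZVP//B3LYP-D3(BJ)/def2-SVP in the gas phase. The low-mode version stands at a 23.1 kcal/mol barrier above the reactant at its lowest located minimum, in free energy (low modes after Grimme, 1 M) at ωB97M-V/def2-TZVP//B3LYP-D3(BJ)/def2-SVP in the gas phase.

Now the same geometries under other levels. The barrier in electronic energy above the reactant at its lowest located minimum in the gas phase, always with the saddle point and the minima on both sides as optimised at B3LYP-D3(BJ)/def2-SVP, comes to 15.1 kcal/mol at B3LYP-D3(BJ)/def2-SVP, 19.9 kcal/mol at PBE0-D3(BJ)/def2-TZVP, 23.7 kcal/mol at ωB97X-D/6-311+G(d,p), 23.6 kcal/mol at ωB97X-D/def2-TZVP and 25.4 kcal/mol at ωB97M-V/def2-TZVP. Taking the shifts one by one, with B3LYP-D3(BJ)/def2-SVP as the reference, PBE0-D3(BJ)/def2-TZVP//B3LYP-D3(BJ)/def2-SVP gives a barrier, counted from the reactant at its lowest located minimum, that is 4.8 kcal/mol higher, in electronic energy in the gas phase. Next, with B3LYP-D3(BJ)/def2-SVP as the reference, ωB97X-D/6-311+G(d,p)//B3LYP-D3(BJ)/def2-SVP gives a barrier, counted from the reactant at its lowest located minimum, that is 8.6 kcal/mol higher, in electronic energy in the gas phase. Then, with B3LYP-D3(BJ)/def2-SVP as the reference, ωB97X-D/def2-TZVP//B3LYP-D3(BJ)/def2-SVP gives a barrier, counted from the reactant at its lowest located minimum, that is 8.5 kcal/mol higher, in electronic energy in the gas phase.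

Now where the step leads. The path closes with a reaction energy of -15.0 kcal/mol between the minima at the two ends of the path, in electronic energy at ωB97M-V/def2-TZVP//B3LYP-D3(BJ)/def2-SVP in the gas phase. The geometry's own level has a reaction energy of -18.5 kcal/mol between the minima at the two ends of the path, in electronic energy at B3LYP-D3(BJ)/def2-SVP in the gas phase. The calculation also has a reaction energy of -11.1 kcal/mol between the reactant and the product, each at its lowest located minimum, in electronic energy at ωB97M-V/def2-TZVP//B3LYP-D3(BJ)/def2-SVP in the gas phase. The blind forecast of -30.0 kcal/mol for the reaction energy in electronic energy between the reactant and the product, each at its lowest located minimum at ωB97M-V/def2-TZVP//B3LYP-D3(BJ)/def2-SVP in the gas phase lies 18.9 kcal/mol under the calculated value.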